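What can be read off the drawing before any number is asked for? The hydrogen member reacts as `FC(F)(F)[C:2]1=[C:3](C(F)(F)F)[C@@H:8]2O[C@H:9]1[CH:6]=[CH:4]2>>FC(F)(F)[C:2]#[C:3]C(F)(F)F.o1[cH:8][cH:4][cH:6][cH:9]1`. C2 and C3 each bear a trifluoromethyl group, and C8 and C9 are bridgeheads joined through the ring oxygen. C8-C3 and C9-C2 break, the alkyne leaves, and the remaining ring is a furan. The 4-bromophenyl member, `FC(F)(F)[C:2]1=[C:3](C(F)(F)F)[C@:8]2(c3ccc(Br)cc3)[CH:4]=[CH:6][C@H:9]1O2`, differs in one place: C8 carries that group where the hydrogen member carries hydrogen. The group therefore stands directly on an atom whose bond to C3 breaks, and C9 keeps its hydrogen.

What should an aryl group in that position do to the barrier? The forecaster reasoned that the reactant would be raised in energy, since the aryl ring could not align with the isolated alkene. The forecaster expected help at the transition state, since C8 would flatten and the aryl ring would begin to conjugate with the emerging furan. Hydrogen on C8 would offer neither effect, so the 4-bromophenyl member should have the lower barrier. The forecaster guessed a figure for the gap as well.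

Barriers are counted from the reactant at its lowest located minimum; unless something else is named they are given in electronic energy, in the gas phase, at ωB97M-V/def2-TZVP//B3LYP-D3(BJ)/def2-SVP. The blind forecast that the 4-bromophenyl member would have the lower barrier holds: the barrier in electronic energy above the reactant at its lowest located minimum at ωB97M-V/def2-TZVP//B3LYP-D3(BJ)/def2-SVP in the gas phase for the 4-bromophenyl member, 35.6 kcal/mol, is lower than that for the hydrogen member, 37.9 kcal/mol. On the size of the gap, the blind forecast of 2.5 kcal/mol for the gap by which the 4-bromophenyl member would lie below the other, both barriers taken in electronic energy above the reactant at its lowest located minimum at ωB97M-V/def2-TZVP//B3LYP-D3(BJ)/def2-SVP in the gas phase, came out 0.2 kcal/mol too large, which counts as a hit. In the calculation, the barrier in electronic energy above the reactant at its lowest located minimum at ωB97M-V/def2-TZVP//B3LYP-D3(BJ)/def2-SVP in the gas phase of the 4-bromophenyl member lies 2.3 kcal/mol below that of the hydrogen member.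

With the barriers in hand, the transition states come next. The group stands on C8. The bond to ask about next is C8-C3. How long is it at the saddle point? C8-C3 at the transition state of the hydrogen member, 2.16 Å, is shorter than that bond at the transition state of the 4-bromophenyl member, 2.36 Å. The lengths come with bond orders, and bond orders are Wiberg bond orders in the IAO basis, at B3LYP-D3(BJ)/def2-SVP. What share of its change has this bond made by then? The share of its change in bond order that C8-C3 has made at the transition state of the hydrogen member, 62%, is smaller than that at the transition state of the 4-bromophenyl member, 71%.

The bond at the other bridgehead needs the same two questions. C9-C2 at the transition state of the hydrogen member, 2.17 Å, is longer than that bond at the transition state of the 4-bromophenyl member, 2.01 Å. In bond order, the share of its change in bond order that C9-C2 has made at the transition state of the hydrogen member, 62%, is larger than that at the transition state of the 4-bromophenyl member, 54%.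

Within each member, how do the two bonds stand against each other? At the transition state of the hydrogen member, C9-C2 and C8-C3 are about equally far along, and C8-C3 at the transition state of the hydrogen member, 2.16 Å, and C9-C2, 2.17 Å, are about the same. On the other side of the pair, C8-C3 at the transition state of the 4-bromophenyl member, 2.36 Å, is longer than C9-C2, 2.01 Å.

Where on the path does the saddle point sit? The transition state is late in both members. And where does the step end? Both members end in the alkyne and a furan; the reaction energy in electronic energy between the separate, relaxed molecules of the two sides at ωB97M-V/def2-TZVP//B3LYP-D3(BJ)/def2-SVP in the gas phase for the hydrogen member, 25.8 kcal/mol, is higher than that for the 4-bromophenyl member, 23.6 kcal/mol.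

Does the barrier go along with the C9-C2 distance at the transition state?

In this pair the lower barrier in electronic energy above the reactant at its lowest located minimum at ωB97M-V/def2-TZVP//B3LYP-D3(BJ)/def2-SVP in the gas phase goes with the shorter C9-C2 distance at the transition state.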